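The reactant end of the path is a bridged bicycle, `O=C[C@]1(c2ccccc2)C[C@H]2C=C[C@@H]1OC2=O`, with every bond of its framework intact, and the reaction as drawn is `O=C[C@]1(c2ccccc2)C[C@@H:9]2[C:3](=O)[O:7][C@H:4]1[CH:6]=[CH:8]2>>O=[C:3]=[O:7].O=C[C@]1(c2ccccc2)C[CH:9]=[CH:8][CH:6]=[CH:4]1`. As drawn, from left to right, this step is a retro-Diels-Alder loss of carbon dioxide from the bicyclic adduct of a 2-pyrone and an alkene.

C9 and C4 are the bridgeheads of the reactant, and three bridges of two atoms each join them. One is the ester bridge, with the carbonyl carbon C3 on C9 and the ring oxygen O7 on C4. The second is the alkene bridge, with C8 on C9, C6 on C4 and a double bond between C6 and C8. The third holds a methylene group on C9 and, on C4, a quaternary carbon that bears a formyl group and a phenyl group. Any two of these bridges make up a six-membered ring.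

The two sides of the reaction name the bonds that change. Two bonds break, C9-C3 and C4-O7, and both belong to the ester bridge. C3 and O7 leave with the carbonyl oxygen as carbon dioxide, and O7-C3 rises to a double bond. The remaining six-membered ring holds the methylene group, the quaternary carbon, C4, C6, C8 and C9. In that ring C9-C8 and C6-C4 rise to double bonds and C8-C6 drops to a single bond, which gives a cyclohexadiene with the formyl and phenyl groups on one carbon.

Reading the path calls for two conventions. Here the level is B3LYP-D3(BJ)/def2-SVP in the gas phase and the energies are given in electronic energy, unless something else is named; a barrier is counted from the minimum at the reactant end of the path. Throughout, bond orders are Wiberg bond orders in the IAO basis.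

Where does the transition state lie? The transition state comes at 52% of the stretch of the path in which the bonds change, and judged by how far the bond changes have come, the transition state is central. How high is that point? The calculation finds a 31.8 kcal/mol barrier in electronic energy above the minimum at the reactant end of the path at B3LYP-D3(BJ)/def2-SVP in the gas phase. Beside it stands a 39.1 kcal/mol barrier in electronic energy above the minimum at the reactant end of the path at ωB97M-V/def2-TZVP//B3LYP-D3(BJ)/def2-SVP in the gas phase.

The atom pairs to watch are C9 with C3 and C4 with O7: at 51% of the stretch of the path in which the bonds change the electronic energy at B3LYP-D3(BJ)/def2-SVP in the gas phase is 31.8 kcal/mol above the minimum at the reactant end of the path, with C9-C3 at 1.75 Å (bond order 0.63), C4-O7 at 2.19 Å (0.28). Do these two bonds break together or one after the other? Along the path C9-C3 lags behind C4-O7. The path runs in one stage.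

The same pairs, C9 with C3 and C4 with O7, are read once more: at 76% of the stretch of the path in which the bonds change the electronic energy at B3LYP-D3(BJ)/def2-SVP in the gas phase is 23.6 kcal/mol above the minimum at the reactant end of the path, with C9-C3 at 2.08 Å (bond order 0.25), C4-O7 at 2.36 Å (0.07). The point at 76% of that stretch is not the path's end: its energy stands 34.2 kcal/mol above the minimum at the product end of the path. For the step as drawn the calculation puts a reaction energy of -10.6 kcal/mol in electronic energy between the minima at the two ends of the path at B3LYP-D3(BJ)/def2-SVP in the gas phase.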